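`O=[N+]([O-])/[C:3](=[CH:4]/[CH:8]=[CH2:1])[CH:2]=[CH2:5]>>O=[N+]([O-])[C:3]1=[CH:2][CH2:5][CH2:1][CH:8]=[CH:4]1`

`N#Cc1cccc(/[C:3](=[CH:4]/[CH:8]=[CH2:1])[CH:2]=[CH2:5])c1>>N#Cc1cccc([C:3]2=[CH:2][CH2:5][CH2:1][CH:8]=[CH:4]2)c1`

Each of the two reactions drawn here, read from left to right, is a 6 pi electrocyclic ring closure.

The two structures differ in one group on C3: the nitro member carries a nitro group there, bound through its nitrogen, and the 3-cyanophenyl member carries a benzene ring with a cyano group meta to the point of attachment. The rest of each reactant is the same open chain of six carbons, in the sequence C5, C2, C3, C4, C8, C1. Each molecule is a conjugated triene with double bonds at C2-C5, C3-C4 and C1-C8, and with methylene ends at C1 and C5. In both reactions these two ends join: C1-C5 forms, and no bond breaks. C2-C5, C1-C8 and C4-C3 each drop to a single bond, while C3-C2 and C8-C4 each rise to a double bond. The varied group stands on neither end of the new bond. C3 lies two bonds from C5 by way of C2, and three bonds from C1 by way of C4 and C8. Each product is a cyclohexadiene, a ring of six carbons. In that ring, C1 and C5 are the two methylene carbons, and C3 bears the varied group at an inner position of the conjugated diene unit.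

Electronic energy and the gas phase apply to every barrier here; which barrier is the lower is said only for gaps over 1.0 kcal/mol; a barrier means, for both members, the height above the reactant at its lowest located minimum; both levels use one set of geometries, optimised at B3LYP-D3(BJ)/def2-SVP.

The barriers at B3LYP-D3(BJ)/def2-SVP are 23.7 kcal/mol for the nitro member and 26.6 kcal/mol for the 3-cyanophenyl member: the two lie 2.9 kcal/mol apart, and the nitro member has the lower barrier.

The nitro member comes to a barrier of 25.4 kcal/mol at ωB97M-V/def2-TZVP, the 3-cyanophenyl member to one of 29.2 kcal/mol: the two lie 3.8 kcal/mol apart, and the nitro member has the lower barrier.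

The nitro member's barrier moves by +1.7 kcal/mol from B3LYP-D3(BJ)/def2-SVP to ωB97M-V/def2-TZVP, the 3-cyanophenyl member's by +2.6 kcal/mol; the 3-cyanophenyl member's barrier less the nitro member's makes a gap of +2.9 kcal/mol before the change and of +3.8 kcal/mol after, a move of 0.9 kcal/mol.

Over 108 counted pairs, made of 88 reactions of this class, a barrier's move has a median size of 2.4 kcal/mol, a gap's move one of 0.7 kcal/mol, and eight of ten gaps move by no more than 1.4 kcal/mol; among the 74 pairs with a called gap at B3LYP-D3(BJ)/def2-SVP the order is the same at ωB97M-V/def2-TZVP for 47, the other way round for none and too close to call for 27; the count takes in this pair too.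

As for a further pair of this class, carry the gap over from B3LYP-D3(BJ)/def2-SVP to ωB97M-V/def2-TZVP unchanged and allow 1.4 kcal/mol, which covers eight cases of ten; a single barrier is another matter: its median move, 2.4 kcal/mol, is at least twice the gap's, 0.7 kcal/mol; how true either level is lies outside these numbers.

Here the gap moves by 0.9 kcal/mol, which is within the allowance of 1.4 kcal/mol; the pair's order holds: the nitro member has the lower barrier at B3LYP-D3(BJ)/def2-SVP and at ωB97M-V/def2-TZVP.

How often such an estimate holds was counted on some computed cases of the class; for further cases it may hold less often.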